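`O=C1[C@@H]2[CH2:3][C@:4]2([CH3:10])[O:1]1>>O=C1[C@H]([CH2:3][CH3:10])[C-:4]=[O+:1]1` is the first reaction on the board today, and you begin with its bonds: one forms and two break. C10-C3 forms, C10-C4 breaks and C4-C3 breaks. C4-O1 rises to a double bond, a change of order that counts in neither list. `O=C1C[C:5](=O)[O:2][CH2:11]1>>O=C(C[CH:5]=O)[CH:11]=[O:2]` is the second reaction, and there too one bond forms and two break. C5-H11 forms, C11-H11 breaks and C5-O2 breaks. C11-O2 rises to a double bond.

With those lists in hand, read each molecule atom by atom, starting on the left of the first arrow. The reactant is a bicyclic compound with five carbons and two oxygens. Its four-membered ring is a cyclic ester: the carbonyl carbon, a methine carbon, C4 and O1, with O1 bonded back to the carbonyl carbon. A three-membered carbon ring shares an edge with it, and that ring is made of the methine carbon, the methylene carbon C3 and C4. The shared edge is the bond from the methine carbon to C4. C4 bears no hydrogen: its four bonds run to O1, to C3, to the methine carbon and to the methyl carbon C10. Now cross the arrow. The three-membered ring is gone. C10 has moved from C4 to C3, taking its three hydrogens along, so C3 and C10 now make an ethyl group on the methine carbon. The four-membered ring stays, with the same four atoms in it, and the carbonyl group stays on it too. C4 is left with two neighbours, the methine carbon and O1, and the drawing gives it a double bond to O1. It also gives C4 a formal negative charge and O1 a formal positive charge. What you have at the end that you lacked at the start is an ethyl group, a carbon-oxygen double bond inside the ring, and a pair of formal charges.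

Now the left of the second arrow. This reactant has four carbons and three oxygens, all in or on one five-membered ring. Walk round the ring: the ketone carbon, a methylene carbon, the ester carbonyl carbon C5, the ring oxygen O2 and the methylene carbon C11, which is bonded back to the ketone carbon. So a ketone and a cyclic ester share the ring. H11 is one of the two hydrogens on C11, and C5 bears a double-bonded oxygen and no hydrogen. Cross this arrow and there is no ring left. The product is an open chain of four carbons: C11, the ketone carbon, the methylene carbon and C5. H11 has moved from C11 to C5, and O2 now stands on C11 alone. So both ends of the chain are aldehyde groups, one at C5 and one at C11, and the ketone stays in the chain, bonded directly to C11. The ester group is gone, and the drawing carries no formal charges.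

What do the two reactions share? Each starts from a ring that holds an ester group, each moves one group from one atom to another, and in each the carbon that gives up the moving group ends with a double bond to the oxygen beside it. Each also breaks one ring bond. Now the contrasts. The moving group is a methyl group in the first reaction and a bare hydrogen in the second. The ring bond that breaks joins carbon to carbon in the first reaction and carbon to oxygen in the second. The first reaction keeps its four-membered ring and ends with formal charges; the second ends as an open chain with none. Now count the bonds to hydrogen. The bicyclic reactant has one on the methine carbon, two on C3 and three on C10. The five-membered ring has two on C11 and two on the other methylene carbon. Reading the named atoms of the two drawings side by side, you find that in the second reaction a hydrogen is among the atoms whose bonds form or break, in the first reaction none is; both start from one molecule and end as one; the two are paired because their electronic barriers lie within 5.0 kcal/mol, their heavy atoms within three, they share no molecule and are not of one class.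

Each barrier is counted from the minimum at the reactant end of the path; all stand at ωB97M-V/def2-TZVP on geometries from B3LYP-D3(BJ)/def2-SVP in the gas phase. Temperature 298.15 K; zero-point and thermal terms from a frequency calculation at B3LYP-D3(BJ)/def2-SVP.

The first reaction's barrier in kcal/mol: electronic energy 90.3; with zero-point energy 88.1; enthalpy 88.1; free energy (harmonic, 1 atm) 88.1; free energy (low modes after Grimme, 1 M) 88.1. From electronic energy to free energy, the second reaction's barrier in kcal/mol reads 86.8 (electronic energy), 82.1 (zero-point energy added), 82.3 (enthalpy), 82.3 (free energy, harmonic, 1 atm), 82.0 (free energy, low modes after Grimme, 1 M).

Moving the standard state from 1 atm to 1 M leaves both free-energy barriers as they are: in each reaction one species goes in and one saddle point comes out. Apart from the standard state, the last step moves the first reaction's barrier by 0.0 and the second's by -0.3 kcal/mol: the low modes' treatment after Grimme.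

The first reaction's barrier is the higher in both: by 3.5 kcal/mol in electronic energy and by 6.1 kcal/mol in free energy (low modes after Grimme, 1 M), a gap wider by 2.6 kcal/mol. Zero-point energy gives +2.5, the step to enthalpy -0.2, the step to free energy 0.0 and the last step +0.3 kcal/mol to the first reaction's barrier less the second's: in sum +2.6 kcal/mol, from +3.5 kcal/mol in electronic energy to +6.1 kcal/mol in free energy (low modes after Grimme, 1 M); a plus raises the first reaction's barrier against the second's. Of the four steps zero-point energy moves the gap most; among pairs of this kind (a hydrogen at the changing bonds in one reaction alone; both from one molecule to one) drawn as this one is, computed alike, in which one step leads at all, it is that step in 74 of every 100. With zero-point energy the second reaction's barrier changes by -4.7 and the first reaction's by -2.2 kcal/mol: the lower step, by 2.5 kcal/mol, is the second reaction's.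

Back in the five-membered ring of the cyclic ester, C11-H11 sits on the methylene carbon between O2 and the ketone carbon. In the optimised structures, above 2,500 cm-1 the first reaction has six modes in the reactant and six at the saddle point, the second four and three; in both the first count equals the number of bonds to hydrogen atoms; in the second reaction one bond to hydrogen breaks, C11-H11, and one such mode is missing at the saddle point; in the first reaction none breaks and none is missing. Set the stretches of the bonds to hydrogen against everything else, and the modes above 2,500 cm-1 move the first reaction's barrier by 0.0 and the second's by -4.5 kcal/mol: the second reaction's part is the lower by 4.5 kcal/mol; all other modes together move the first's by -2.2 and the second's by -0.2 kcal/mol. The bicyclic reactant with its moving methyl group and the five-membered ring with its moving hydrogen make up your pair, and in this pair, as in 79 of 100 of its kind, the lower zero-point step is that of the reaction with a hydrogen among the atoms whose bonds form or break; here every pair of the kind is counted, whichever step leads, and only the two zero-point steps are compared. Stretches of bonds to hydrogen make up the modes above 2,500 cm-1; the second reaction's saddle point has one such stretch fewer than the reactant, that of the bond to hydrogen that breaks, and that stretch's zero-point energy comes off the barrier; of the 4.5 kcal/mol that the modes above 2,500 cm-1 put between the two zero-point steps, all other modes together take back 2.0 kcal/mol.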